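`O=[N+]([O-])c1ccc[c:9]([S@+:1]([CH2-:5])[CH2:6][CH3:3])c1`

H3-C5 has to form, and H3-C3 and C6-S1 have to break, in this step: `O=[N+]([O-])c1ccc[c:9]([S@+:1]([CH2-:5])[CH2:6][CH3:3])c1>>O=[N+]([O-])c1ccc[c:9]([S:1][CH3:5])c1.[CH2:6]=[CH2:3]`. Left side, read off the drawing: S1 carries three carbons, the ring carbon C9, the methylene carbon C5 and the ethyl carbon C6, and it holds the formal plus charge, with the formal minus charge on C5. S1 is drawn as a stereocentre, with a defined configuration. C6 is bonded to C3, a methyl carbon, and H3 is one of the three hydrogens on C3. The ring has a nitro group meta to C9, and the ring and the nitro group stay as drawn on both sides. Right side: the former H3 sits on C5, and C5 is a neutral methyl carbon on S1 in the sulfide `[CH3:5][S:1][c:9]1cccc([N+](=O)[O-])c1`. S1 keeps two carbons there, C9 and C5, and carries no charge. C3-C6 rises to a double bond in the alkene `[CH2:6]=[CH2:3]`. The step drawn here, read from left to right, is an alpha',beta elimination of a free sulfonium ylide over five centres, the ylide carbon taking the beta hydrogen, giving an alkene and a sulfide. C5 and C3 are the two carbons that trade H3, and C6 is the carbon that parts from S1.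

For the numbers, the level is B3LYP-D3(BJ)/def2-SVP in the gas phase, the energies are given in electronic energy and a barrier is counted from the minimum at the reactant end of the path, unless something else is named. The bond orders are of Wiberg's kind, in the IAO basis and the charges are IAO charges. Three labels to watch on the path, H3-C5, H3-C3 and C6-S1: 25% into the stretch of the path in which the bonds change, the electronic energy at B3LYP-D3(BJ)/def2-SVP in the gas phase stands at 7.1 kcal/mol above the minimum at the reactant end of the path; H3-C5 is 2.32 Å long (bond order 0.05), H3-C3 is 1.11 Å long (0.91), C6-S1 is 2.00 Å long (0.68). Where does the transition state lie? The transition state is reached at 58% of the stretch of the path in which the bonds change. How high is that top? The calculation finds a barrier that comes to 12.3 kcal/mol in electronic energy above the minimum at the reactant end of the path at B3LYP-D3(BJ)/def2-SVP in the gas phase. Beside it stands a barrier that comes to 20.5 kcal/mol in electronic energy above the minimum at the reactant end of the path at ωB97M-V/def2-TZVP//B3LYP-D3(BJ)/def2-SVP in the gas phase.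

How far have H3-C5, H3-C3 and C6-S1 come in bond order at that point? At the transition state the three forming and breaking bonds stand, on average, at 34% of their change in bond order; under 40% counts as early and over 60% as late, so it is early; the per cent of the stretch measures something else, the place on the way. Which of these three is further along at the transition state? At the transition state, C6-S1 is further along than H3-C5, and C6-S1 is further along than H3-C3 at the transition state. And the two bonds at H3, how do they stand against each other there? H3-C3 and H3-C5 are about equally far along at the transition state. Do H3-C3 and H3-C5 change together or one after the other? Along the path H3-C3 and H3-C5 change together. At what point along the stretch has each of H3-C5, H3-C3 and C6-S1 made half of its change? H3-C5 has made half of its change by 66% of the stretch of the path in which the bonds change, H3-C3 has made half of its change by 65% of that stretch, and C6-S1 has made half of its change by 59% of that stretch. Along the path the bonds change in one stage.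

Then H3-C5, H3-C3 and C6-S1 once more: 97% into the stretch of the path in which the bonds change, the electronic energy at B3LYP-D3(BJ)/def2-SVP in the gas phase stands at 22.9 kcal/mol below the minimum at the reactant end of the path; H3-C5 is 1.10 Å long (bond order 0.91), H3-C3 is 2.08 Å long (0.04), C6-S1 is 2.63 Å long (0.08). The point at 97% of that stretch is not the path's end: its energy stands 13.6 kcal/mol above the minimum at the product end of the path. The computed step has a reaction energy that comes to -36.5 kcal/mol in electronic energy between the minima at the two ends of the path at B3LYP-D3(BJ)/def2-SVP in the gas phase.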